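On the left of `Cc1ccc([C:3](=[O:9])/[CH:8]=[C:1](/C(F)(F)F)[O:2][SiH3:5])cc1>>Cc1ccc(/[C:3]([O:9][SiH3:5])=[CH:8]/[C:1](C(F)(F)F)=[O:2])cc1`, C1 carries the trifluoromethyl group and O2, and O2 carries the silyl group. C3 carries the aryl ring with its para methyl group and the carbonyl oxygen O9. C8, with its one hydrogen, stands between C1 and C3.

Which bonds must change? O9-Si5 forms and O2-Si5 breaks. C1-O2 rises to a double bond and C3-C8 rises to a double bond, while O9-C3 drops to a single bond and C8-C1 drops to a single bond. The step drawn here, read from left to right, is a 1,5-shift of a silyl group between the two oxygens of a silyl enol ether of a 1,3-dicarbonyl compound.

What might the structures alone suggest about the climb? One would expect silicon to tolerate a bond to both oxygens at once. The forecaster reasoned that the conjugated chain would already hold the two oxygens close together. It expected a silyl shift to be easier than a carbon or proton shift on the same skeleton, but was mistaken about the proton, which moves between such oxygens more easily than a silyl group does. The small silyl group should add no penalty of its own.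

And what might they suggest about the two ends? The forecaster reasoned that the aryl ring would give up conjugation with a ketone carbonyl for weaker conjugation with the enol ether double bond. The forecaster judged that the new trifluoromethyl ketone would be destabilized by its strongly withdrawing neighbour. A stronger silicon-oxygen bond on the aryl side should offset part of this. The net step was expected to be uphill.

How high is the barrier? What follows is electronic energy at ωB97M-V/def2-TZVP on geometries from B3LYP-D3(BJ)/def2-SVP in the gas phase wherever nothing else is named, with each barrier counted from the reactant at its lowest located minimum. Between the reactant and the saddle point the calculation places a 6.3 kcal/mol barrier in electronic energy above the reactant at its lowest located minimum at ωB97M-V/def2-TZVP//B3LYP-D3(BJ)/def2-SVP in the gas phase. The blind forecast of 19.0 kcal/mol for the barrier in electronic energy above the reactant at its lowest located minimum at ωB97M-V/def2-TZVP//B3LYP-D3(BJ)/def2-SVP in the gas phase lies 12.7 kcal/mol over the calculated value.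

How does this number stand at other levels? With the saddle point and the minima on both sides kept as optimised at B3LYP-D3(BJ)/def2-SVP, the barrier in electronic energy above the reactant at its lowest located minimum in the gas phase comes to 5.8 kcal/mol at B3LYP-D3(BJ)/def2-SVP, 5.0 kcal/mol at B3LYP-D3(BJ)/6-31G(d), 6.3 kcal/mol at M06-2X/6-31G(d), 6.7 kcal/mol at ωB97X-D/def2-TZVP and 6.3 kcal/mol at ωB97M-V/def2-TZVP. Measured against the level of the geometry, going from B3LYP-D3(BJ)/def2-SVP to B3LYP-D3(BJ)/6-31G(d)//B3LYP-D3(BJ)/def2-SVP, in electronic energy in the gas phase, moves the barrier, counted from the reactant at its lowest located minimum, by 0.7 kcal/mol, which counts as about the same. Next, going from B3LYP-D3(BJ)/def2-SVP to M06-2X/6-31G(d)//B3LYP-D3(BJ)/def2-SVP, in electronic energy in the gas phase, moves the barrier, counted from the reactant at its lowest located minimum, by 0.5 kcal/mol, which counts as about the same. Then, going from B3LYP-D3(BJ)/def2-SVP to ωB97X-D/def2-TZVP//B3LYP-D3(BJ)/def2-SVP, in electronic energy in the gas phase, moves the barrier, counted from the reactant at its lowest located minimum, by 0.9 kcal/mol, which counts as about the same.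

What does a continuum around the molecule do? For the first model of the polar medium, going from the gas phase to a conductor-like polarizable continuum model of acetonitrile at B3LYP-D3(BJ)/def2-SVP, in electronic energy, lowers the barrier, counted from the reactant at its lowest located minimum, by 1.1 kcal/mol. With the second, going from the gas phase to the SMD (solvation model based on density) continuum model of acetonitrile at B3LYP-D3(BJ)/def2-SVP, in electronic energy, lowers the barrier, counted from the reactant at its lowest located minimum, by 1.4 kcal/mol. Turning to the other medium, going from the gas phase to a conductor-like polarizable continuum model of toluene at B3LYP-D3(BJ)/def2-SVP, in electronic energy, moves the barrier, counted from the reactant at its lowest located minimum, by 0.6 kcal/mol, which counts as about the same. Its second model completes the set: going from the gas phase to the SMD (solvation model based on density) continuum model of toluene at B3LYP-D3(BJ)/def2-SVP, in electronic energy, moves the barrier, counted from the reactant at its lowest located minimum, by 0.5 kcal/mol, which counts as about the same.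

Where does the step lead? The path has a reaction energy in electronic energy between the minima at the two ends of the path at B3LYP-D3(BJ)/def2-SVP in the gas phase that comes to 0.7 kcal/mol. The step shows a reaction energy in electronic energy between the minima at the two ends of the path at ωB97M-V/def2-TZVP//B3LYP-D3(BJ)/def2-SVP in the gas phase that comes to 1.3 kcal/mol. The calculation also yields a reaction energy in electronic energy between the separate, relaxed molecules of the two sides at ωB97M-V/def2-TZVP//B3LYP-D3(BJ)/def2-SVP in the gas phase that comes to 1.1 kcal/mol. The blind forecast of 2.0 kcal/mol for the reaction energy in electronic energy between the separate, relaxed molecules of the two sides at ωB97M-V/def2-TZVP//B3LYP-D3(BJ)/def2-SVP in the gas phase lies 0.9 kcal/mol over the calculated value and counts as a hit.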